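Notes to self on the ring contraction `C[C:8]1=[C:7](C)N[C:3](=O)[C:2]1=O>>C[C:8](=[C:2]=O)[C@@:7]1(C)N[C:3]1=O`.

Looking at the two structures, the forecaster thought of an acyl carbon that should shift across a three-carbon array while the nitrogen keeps it tethered. The drawn change is easy to read. The reactant `C[C:7]1=[C:8](C)[C:2](=O)[C:3](=O)N1` is a five-membered ring that holds C2, C3, C7, C8 and the nitrogen. C3 is the amide carbonyl carbon, C2 the ketone carbon next to it, and C7 and C8 each carry a methyl group. In the product `C[C:8](=[C:2]=O)[C@@:7]1(C)N[C:3]1=O`, C3, C7 and the nitrogen make up a three-membered ring, and C2 stands outside it as the middle carbon of a ketene on C8. To get there, C3-C7 forms and C3-C2 breaks. C2-C8 rises to a double bond, and C7-C8 drops to a single bond.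

How the forecaster went on from there. The forecaster reasoned that the reactant should be a stabilised conjugated system, and that the nitrogen lone pair would spread into both carbonyl parts. It reasoned that the product would give this up for a small lactam ring and a ketene, so the step should cost a great deal of energy. The two methyl groups were expected to help somewhat, but the forecaster thought that they could make up for only part of that cost. On the barrier, the forecaster concluded that it should be high. For the position of the saddle point, the forecaster argued that a product lying well above the reactant should give a transition state that looks like the product. On geometry, the forecaster pictured C3 swinging from C2 toward C7 while staying on the nitrogen. It expected both distances at the saddle point to be long and close to each other, with the breaking one expected to be the longer of the two.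

Now the calculation, geometry to begin with. In the optimised saddle point the four reacting atoms C2, C3, C7 and C8 form a ring, and the structure carries a single imaginary frequency of 560i cm-1. The new bond appears there as C3-C7 measuring 1.99 Å at the transition state. The forecast of 2.00 Å for C3-C7 came out 0.01 Å too long, which counts as a hit. For reference, the finished bond has C3-C7 measuring 1.48 Å at the product end of the path. The old bond starts with C3-C2 measuring 1.57 Å at the reactant end of the path, and the saddle point has C3-C2 measuring 2.39 Å at the transition state. On that distance, the forecast of 2.10 Å for C3-C2 came out 0.29 Å too short.

A convention to remember for the bond orders: by bond order is meant the Wiberg bond order in the IAO basis, by charge the IAO charge, at B3LYP-D3(BJ)/def2-SVP. At the saddle point C3-C2 has made 81% of its change in bond order at the transition state, whereas C3-C7 has made 44% of its change in bond order. The neighbouring bonds show a C2-C8 bond order of 1.50 and a C7-C8 bond order of 1.15. Over both bonds, on average the two forming and breaking bonds stand at 62% of their change in bond order. As for where the saddle point lies on the path, the blind forecast that the transition state would be late holds: this is a late transition state.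

Energies come next, and the convention is this: what follows is electronic energy at ωB97M-V/def2-TZVP on geometries from B3LYP-D3(BJ)/def2-SVP in the gas phase wherever nothing else is named, with each barrier counted from the minimum at the reactant end of the path. Going from ring to ketene costs a 49.5 kcal/mol reaction energy in electronic energy between the minima at the two ends of the path at ωB97M-V/def2-TZVP//B3LYP-D3(BJ)/def2-SVP in the gas phase. The climb to the saddle point comes out as a barrier of 88.3 kcal/mol in electronic energy above the minimum at the reactant end of the path at ωB97M-V/def2-TZVP//B3LYP-D3(BJ)/def2-SVP in the gas phase. The blind forecast of 60.0 kcal/mol for the barrier in electronic energy above the minimum at the reactant end of the path at ωB97M-V/def2-TZVP//B3LYP-D3(BJ)/def2-SVP in the gas phase came out 28.3 kcal/mol too low.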